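`C[C:9]([CH:4]=[CH2:3])=[CH2:8].N#Cc1cccc([CH:7]=[O:6])c1`

Let us begin with the ring of reacting atoms at the saddle point of this step, six of them: C3, C4, C9, C8, C7 and O6. We write the step on the board: `C[C:9]([CH:4]=[CH2:3])=[CH2:8].N#Cc1cccc([CH:7]=[O:6])c1>>C[C:9]1=[CH:4][CH2:3][O:6][C@H:7](c2cccc(C#N)c2)[CH2:8]1`. C3 and C8 are the two methylene ends of our four-carbon chain, and the methyl group stands on C9. C7 is the carbonyl carbon, and the benzene ring on it bears a cyano group. The step drawn here, read from left to right, is a hetero-Diels-Alder reaction of a diene with a heterodienophile. Comparing the two sides, we see two bonds form, C8-C7 and C3-O6. C7-O6 drops to a single bond, and so do C8-C9 and C4-C3, while C9-C4 rises to a double bond.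

We locate the saddle point and the minima on both sides at B3LYP-D3(BJ)/def2-SVP, and every other level here is a single point on those geometries. How far does the barrier differ from level to level? What does each level make of the reaction energy? Unless the sentence names something else, read every energy as electronic energy at B3LYP-D3(BJ)/def2-SVP in the gas phase and every barrier as measured from the separated molecules. The transition state computed for this step is the exo one; the endo one lies lower in energy.

We take the shifts before the barriers, and we start with the same name on another basis set. With B3LYP-D3(BJ)/def2-SVP as the reference, B3LYP-D3(BJ)/def2-TZVP//B3LYP-D3(BJ)/def2-SVP gives a barrier, counted from the separated molecules, that is 3.1 kcal/mol higher, in electronic energy in the gas phase. Now we write up a different name, on a basis set of its own. With B3LYP-D3(BJ)/def2-SVP as the reference, M06-2X/6-31G(d)//B3LYP-D3(BJ)/def2-SVP gives a barrier, counted from the separated molecules, that is 2.2 kcal/mol higher, in electronic energy in the gas phase. The last name on the board comes with two basis sets, one after the other. For the first of them, with B3LYP-D3(BJ)/def2-SVP as the reference, ωB97X-D/6-311+G(d,p)//B3LYP-D3(BJ)/def2-SVP gives a barrier, counted from the separated molecules, that is 5.2 kcal/mol higher, in electronic energy in the gas phase. For the second, with B3LYP-D3(BJ)/def2-SVP as the reference, ωB97X-D/def2-TZVP//B3LYP-D3(BJ)/def2-SVP gives a barrier, counted from the separated molecules, that is 6.4 kcal/mol higher, in electronic energy in the gas phase.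

So much for the differences; how high does the saddle point stand in each case? With the levels in the same order, the barrier in electronic energy above the separated molecules in the gas phase, always with the saddle point and the minima on both sides as optimised at B3LYP-D3(BJ)/def2-SVP, comes to 19.9 kcal/mol at B3LYP-D3(BJ)/def2-SVP, 23.0 kcal/mol at B3LYP-D3(BJ)/def2-TZVP, 22.1 kcal/mol at M06-2X/6-31G(d), 25.1 kcal/mol at ωB97X-D/6-311+G(d,p) and 26.3 kcal/mol at ωB97X-D/def2-TZVP.

Now the two ends of the step, again in that order of levels. We begin with a reaction energy of -25.0 kcal/mol between the separate, relaxed molecules of the two sides, in electronic energy at B3LYP-D3(BJ)/def2-SVP in the gas phase. Next on the board stands a reaction energy of -18.6 kcal/mol between the separate, relaxed molecules of the two sides, in electronic energy at B3LYP-D3(BJ)/def2-TZVP//B3LYP-D3(BJ)/def2-SVP in the gas phase. The third entry is a reaction energy of -31.4 kcal/mol between the separate, relaxed molecules of the two sides, in electronic energy at M06-2X/6-31G(d)//B3LYP-D3(BJ)/def2-SVP in the gas phase. The fourth entry is a reaction energy of -25.9 kcal/mol between the separate, relaxed molecules of the two sides, in electronic energy at ωB97X-D/6-311+G(d,p)//B3LYP-D3(BJ)/def2-SVP in the gas phase. We close with a reaction energy of -25.1 kcal/mol between the separate, relaxed molecules of the two sides, in electronic energy at ωB97X-D/def2-TZVP//B3LYP-D3(BJ)/def2-SVP in the gas phase.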